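The reaction `C/[N:7]=[CH:9]/[CH:3]=[CH:5]\[O:2][SiH:4](C)C>>C[N:7](/[CH:9]=[CH:3]\[CH:5]=[O:2])[SiH:4](C)C` has one bond to make, N7-Si4, and one bond to break, O2-Si4. As drawn, from left to right, this step is a 1,5-shift of a silyl group from oxygen to nitrogen.

The reactant is an open chain, and its five reacting chain atoms run N7, C9, C3, C5, O2. At one end stands N7, an imine nitrogen: it bears a methyl group and shares a double bond with C9, and the methyl group and C3 are drawn trans across that double bond. At the other end stands O2, an oxygen with single bonds to C5 and to Si4. Each of C9, C3 and C5 bears one hydrogen. C3 and C5 share a double bond, with C9 and O2 drawn cis across it, and a single bond joins C9 to C3. The reactant is therefore an imine and a silyl enol ether in one molecule. Si4 bears one hydrogen and two methyl groups, in the reactant and in the product alike. Neither structure holds a ring or a formal charge, and the two are isomers.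

The chain answers the exchange at its ends with four changes of bond order. C9-C3 rises to a double bond and C5-O2 rises to a double bond. N7-C9 drops to a single bond and C3-C5 drops to a single bond.

The product is new at both ends: O2 is now the carbonyl oxygen of an aldehyde at C5, and N7 now bears the silyl group beside its methyl group and C9, with N7 and C5 drawn cis across the new C9-C3 double bond.

Both barriers count from the reactant at its lowest located minimum, at B3LYP-D3(BJ)/def2-SVP, with geometries and harmonic frequencies of that level, as an ideal gas at 298.15 K and 1 atm; in this class one molecule passes through the saddle point. A Gibbs free energy of activation adds to the electronic barrier the changes in zero-point energy, thermal enthalpy and, times minus the temperature, entropy. The barrier goes from 3.6 kcal/mol in electronic energy to 5.9 kcal/mol in free energy: by +2.3 kcal/mol. The entropy term alone comes to +2.6 kcal/mol: a single molecule keeps its translation and nearly all its rotation on the way to the saddle point. 46 reactions of the class are counted: their median correction is +2.3 kcal/mol, and four of five run from +1.7 kcal/mol to +3.6 kcal/mol; here it lies inside that range. What to try on a further reaction of the class: add 2.3 kcal/mol, allow a margin of 1.3 kcal/mol; at least four cases in five stayed inside that. Here: 3.6 kcal/mol plus 2.3 kcal/mol makes 5.9 kcal/mol, against 5.9 kcal/mol computed: 0.0 kcal/mol apart, inside the margin.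

How often such an estimate holds was counted on some computed cases of the class; for further cases it may hold less often.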